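How far apart do the two reacting carbons stand at the transition state of this ring closure, and what does that structure cost? The step as drawn is `c1c(cc(c(c1)Cl)F)C(=O)N(c1[c:7]nc(Cl)nc1)C[CH:5]=[CH2:8]>>c1c(ccc(Cl)c1F)C(=O)N1c2cnc(Cl)n[c:7]2[C@@H:5](C1)[CH2:8]`. As drawn, the step is an attack of an aryl radical on an allyl group that closes a five-membered ring. In the reactant, C7 is the radical carbon of the chloropyrimidine ring; it is bonded to a ring nitrogen and to the ring carbon that bears the amide nitrogen. That amide nitrogen also carries the chlorofluorobenzoyl group and the allyl group, whose methylene carbon is bonded to C5, and C5 is joined to the terminal carbon C8 by a double bond. The product has one new bond, C5-C7, and no bond breaks as drawn. C8-C5 becomes single, and C8 becomes a methylene radical carbon attached to the new ring at C5. How long is C5-C7 in the transition state, and how far has the double bond stretched there? The saddle point shows C5-C7 of length 2.22 Å at the saddle point and C8-C5 measuring 1.35 Å at the transition state. The double bond of the reactant appears as C8-C5 measuring 1.32 Å at the start of the path, and the product has a C5-C7 length of 1.52 Å at the product end and C8-C5 measuring 1.48 Å at the path's end. How high is this transition state, and where does the step finish? For the energies, the scale is gas-phase free energy (298 K, 1 atm, low modes treated after Grimme), from the path's first minimum. OrbMol v2 (a neural network potential) yielded the geometries and energies. The calculation gives the closure a barrier that comes to 5.6 kcal/mol. For the closed ring with its radical on C8, the computed result is a reaction energy that comes to -28.5 kcal/mol between the path's two minima. One starting conformer underlies the barrier. The potential was fitted to ωB97M-V/def2-TZVPD.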